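Read off the drawings. The parent reaction is `[CH2:4]=[CH:7][CH:5]=[CH2:6].FC(F)[CH:2]=[O:8]>>FC(F)[C@@H:2]1[CH2:4][CH:7]=[CH:5][CH2:6][O:8]1`, and the other member pairs the same aldehyde, `[O:8]=[CH:2]C(F)F`, with the diene `c1csc(/[CH:6]=[CH:5]/[CH:7]=[CH2:4])c1`. The diene runs C4, C7, C5, C6, with its two ends at C4 and C6. The aldehyde carbon C2 carries the difluoromethyl group, and O8 is its oxygen. Two bonds form, C4-C2 and C6-O8, and these close a six-membered ring. The one change sits on C6: hydrogen in one member, a 2-thienyl group in the other. The varied group stands directly on a reacting atom, one that gains a bond to O8.

The forecaster reasoned that the difluoromethyl group would make the aldehyde the electron acceptor. It reasoned that C6 would carry a share of positive charge as density flowed toward the carbonyl. The forecaster argued that a bare methylene end would have nothing to stabilize that charge. It thought the 2-thienyl ring would raise the diene's filled frontier orbital and would spread that charge through the ring. The forecaster expected the 2-thienyl member to have the lower barrier, and it guessed a size for the gap.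

Energies are given in electronic energy at ωB97M-V/def2-TZVP//B3LYP-D3(BJ)/def2-SVP in the gas phase and a barrier is counted from the separated molecules, unless something else is named. The blind forecast that the 2-thienyl member would have the lower barrier holds: the barrier in electronic energy above the separated molecules at ωB97M-V/def2-TZVP//B3LYP-D3(BJ)/def2-SVP in the gas phase for the 2-thienyl member, 16.7 kcal/mol, is lower than that for the hydrogen member, 19.5 kcal/mol. Now the gap itself: the barrier in electronic energy above the separated molecules at ωB97M-V/def2-TZVP//B3LYP-D3(BJ)/def2-SVP in the gas phase of the 2-thienyl member lies 2.8 kcal/mol below that of the hydrogen member. The blind forecast of 4.0 kcal/mol for the gap by which the 2-thienyl member would lie below the other, both barriers taken in electronic energy above the separated molecules at ωB97M-V/def2-TZVP//B3LYP-D3(BJ)/def2-SVP in the gas phase, came out 1.2 kcal/mol too large, which counts as a hit.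

On to the saddle points. Both transition states are endo, with the reacting atoms in a ring of six atoms. The group stands on C6. The bond to look at now is C6-O8, the one closing on that atom. C6-O8 at the transition state of the hydrogen member, 2.10 Å, is shorter than that bond at the transition state of the 2-thienyl member, 2.28 Å. Bond orders are Wiberg bond orders in the IAO basis, at B3LYP-D3(BJ)/def2-SVP. The share of its change in bond order that C6-O8 has made at the transition state of the hydrogen member, 32%, is larger than that at the transition state of the 2-thienyl member, 23%.

Then C4-C2, at the diene's other end. C4-C2 at the transition state of the 2-thienyl member, 1.91 Å, is shorter than that bond at the transition state of the hydrogen member, 2.03 Å. The share of its change in bond order that C4-C2 has made at the transition state of the 2-thienyl member, 53%, is larger than that at the transition state of the hydrogen member, 46%. Setting the two bonds of one member side by side, at the transition state of the 2-thienyl member, C6-O8 is less advanced than C4-C2. The transition state is early in both members.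

The ring product is `FC(F)[C@@H]1CC=CCO1` for the hydrogen member and `FC(F)[C@@H]1CC=C[C@H](c2cccs2)O1` for the 2-thienyl member. The reaction energy in electronic energy between the separate, relaxed molecules of the two sides at ωB97M-V/def2-TZVP//B3LYP-D3(BJ)/def2-SVP in the gas phase for the hydrogen member, -33.9 kcal/mol, is lower than that for the 2-thienyl member, -30.5 kcal/mol. Now the same pair at the geometry's own level: the barrier in electronic energy above the separated molecules at B3LYP-D3(BJ)/def2-SVP in the gas phase for the hydrogen member, 13.8 kcal/mol, is higher than that for the 2-thienyl member, 11.2 kcal/mol.

Does the C4-C2 distance at the transition state go along with the barrier in this pair?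

In this pair the lower barrier in electronic energy above the separated molecules at ωB97M-V/def2-TZVP//B3LYP-D3(BJ)/def2-SVP in the gas phase goes with the shorter C4-C2 distance at the transition state.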